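Let us begin with what sits on the reacting atoms in `[CH:3]#[N+:4][NH-:8].CC(C)(C)O[CH:1]=[C:9](C)C>>CC(C)(C)O[C@H:1]1[CH:3]=[N:4][NH:8][C:9]1(C)C`. C3 carries one hydrogen and is bonded to N4, and N8 carries one hydrogen. On the other partner, C1 carries one hydrogen and the tert-butoxy group through its oxygen, and C9 carries two methyl groups. Two bonds form, C3-C1 and N8-C9, and a five-membered ring closes through C1, C3, N4, N8 and C9.

The step drawn here, read from left to right, is a 1,3-dipolar cycloaddition of a nitrile imine to an alkene.

What should we think before any number goes up? The forecaster reasoned that the tert-butoxy group pumps electron density into the alkene and concentrates it on C9. The forecaster thought the small and reactive dipole should bring a low intrinsic barrier. The forecaster judged the pairing as drawn to be the less natural one: C9 would prefer C3, and N8 would have to reach the carbon with the two methyl groups. That pairing should add to the barrier, but the forecaster still expected the reactive dipole to hold it down. For the far end of the path, the forecaster reasoned that trading a pi bond and one part of the triple bond for two strong sigma bonds should release a great deal of energy. The forecaster judged that the methyl groups on C9 next to the carbon with the tert-butoxy group should trim that release.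

Before any energy goes on the board, we fix the convention: unless something else is named, an energy here is an electronic energy at ωB97M-V/def2-TZVP on geometries from B3LYP-D3(BJ)/def2-SVP in the gas phase and a barrier is counted from the separated molecules. For the climb itself, the calculation gives a barrier of 12.9 kcal/mol in electronic energy above the separated molecules at ωB97M-V/def2-TZVP//B3LYP-D3(BJ)/def2-SVP in the gas phase. The blind forecast of 15.0 kcal/mol for the barrier in electronic energy above the separated molecules at ωB97M-V/def2-TZVP//B3LYP-D3(BJ)/def2-SVP in the gas phase proved 2.1 kcal/mol too high.

Now we move the zero to the reactant end of the path, and there we find a barrier of 19.1 kcal/mol in electronic energy above the complex of the two partners at ωB97M-V/def2-TZVP//B3LYP-D3(BJ)/def2-SVP in the gas phase.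

Next comes the level of theory. With the saddle point and the minima on both sides kept as optimised at B3LYP-D3(BJ)/def2-SVP, the barrier in electronic energy above the separated molecules in the gas phase comes to 9.3 kcal/mol at B3LYP-D3(BJ)/def2-SVP, 14.4 kcal/mol at M06-2X/def2-TZVP, 12.6 kcal/mol at ωB97X-D/6-311+G(d,p), 12.5 kcal/mol at ωB97X-D/def2-SVP and 12.9 kcal/mol at ωB97M-V/def2-TZVP. Measured against the level of the geometries, from B3LYP-D3(BJ)/def2-SVP to M06-2X/def2-TZVP//B3LYP-D3(BJ)/def2-SVP the barrier, counted from the separated molecules, rises by 5.1 kcal/mol; both barriers are in electronic energy in the gas phase. For the second pairing on our list, from B3LYP-D3(BJ)/def2-SVP to ωB97X-D/6-311+G(d,p)//B3LYP-D3(BJ)/def2-SVP the barrier, counted from the separated molecules, rises by 3.3 kcal/mol; both barriers are in electronic energy in the gas phase. And for the third, from B3LYP-D3(BJ)/def2-SVP to ωB97X-D/def2-SVP//B3LYP-D3(BJ)/def2-SVP the barrier, counted from the separated molecules, rises by 3.2 kcal/mol; both barriers are in electronic energy in the gas phase.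

Where does the step lead? The molecules on the two sides differ by a -65.7 kcal/mol reaction energy in electronic energy between the separate, relaxed molecules of the two sides at ωB97M-V/def2-TZVP//B3LYP-D3(BJ)/def2-SVP in the gas phase. The blind forecast of -52.0 kcal/mol for the reaction energy in electronic energy between the separate, relaxed molecules of the two sides at ωB97M-V/def2-TZVP//B3LYP-D3(BJ)/def2-SVP in the gas phase proved 13.7 kcal/mol too high. The path itself has a -59.5 kcal/mol reaction energy in electronic energy between the minima at the two ends of the path at ωB97M-V/def2-TZVP//B3LYP-D3(BJ)/def2-SVP in the gas phase. Its geometry level gives a -50.0 kcal/mol reaction energy in electronic energy between the minima at the two ends of the path at B3LYP-D3(BJ)/def2-SVP in the gas phase.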